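How far along its path does the saddle point of `CCC(C)=[C:1]=[O:2].O=[C:3]=[CH:7]Br>>CC/C(C)=[C:1]1\[O:2][C:3](=O)[C@H:7]1Br` lie, and does this step go with the others of its class?

Two bonds have to be made: C7-C1 and C3-O2. Two existing bonds change as well: C7-C3 drops to a single bond, and C1-O2 drops to a single bond. Let us hold on to those four labels and read the structures with them.

As drawn, from left to right, this step is a [2+2] cycloaddition of two ketenes to a 4-alkylidene beta-lactone (the diketene type).

Take the left-hand molecule, `CCC(C)=[C:1]=[O:2]`. Its row of two double bonds runs from a carbon bearing an ethyl group and a methyl group, through C1, to O2. C1 is the central carbon of that ketene: it carries no hydrogen and no group of its own, and its two neighbours are O2 and the carbon with the ethyl and methyl groups. O2 is the terminal oxygen, bonded to C1 alone.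

Now the right-hand molecule, `O=[C:3]=[CH:7]Br`. Here the row runs from C7, through C3, to an oxygen that bears no label. C3 is the central carbon, with no group of its own. C7 is the terminal carbon, and it carries one hydrogen and one bromine atom.

The two molecules are joined crosswise. C7, the carbon with the bromine atom, bonds to the central carbon C1 of the partner. The central carbon C3 bonds to O2. The one ketene gives up a double bond between C1 and O2, and the other gives up a double bond between C7 and C3. The remaining double bonds stay in place: C1 stays doubly bonded to the carbon with the ethyl and methyl groups, and C3 stays doubly bonded to its unlabelled oxygen.

In the product, `CC/C(C)=[C:1]1\[O:2][C:3](=O)[C@H:7]1Br`, the atoms C1, O2, C3 and C7 make a four-membered ring. O2 is the ring oxygen, between C1 and C3. C3 is the carbonyl carbon of the lactone. C7 now has four different neighbours: hydrogen, bromine, C1 and C3. The bromine atom and the alkylidene group stand on neighbouring ring atoms, C7 and C1.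

Counted from the complex of the two partners, the energies are electronic, at B3LYP-D3(BJ)/def2-SVP in the gas phase; how far a bond has come is measured by the share made of its change in Wiberg bond order from end to end of the path. 24.8 kcal/mol is the barrier, -29.1 kcal/mol the reaction energy. At the saddle point C7-C1 measures 1.99 Å (bond order 0.41) and C3-O2 measures 2.13 Å (bond order 0.20). There the two forming bonds have come 30% of their way on the mean; in its class, 251 steps computed alike, the median is 33% and eight of ten lie between 26% and 44%: this step lies inside that span. These steps split at their median reaction energy, -30.8 kcal/mol: the more downhill half has its saddle points at a median of 28%, the other half at 39%: in this class the bonds have come less far at the saddle points of the more downhill steps; this step is of the less downhill half. From class to class: of the 87 classes computed alike, the third whose median reaction energies are the most downhill (-107.9 kcal/mol to -31.5 kcal/mol) has its classes' saddle points at a median of 27%, the middle third 39%, the third at the uphill end (-9.5 kcal/mol to +39.7 kcal/mol) 51%; this step's class, at -30.8 kcal/mol, is of the middle third; for related steps textbooks know this direction, the more downhill the earlier the saddle point, as the Hammond postulate. Over the steps of this step's class the bond in C7-C1's place is the further along at the saddle point in 97 of every 100, the one in C3-O2's place in 0; in 3 the two are level or no call can be made; in this step C7-C1 is the further along. A next step of this step's class has 11 points to allow for around the class's median: eight of ten or more of its steps keep within that; less far the more downhill that next step is.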